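Start with what hangs on the reacting atoms in `c1ccc(C/[CH:4]=[CH:1]/[CH2:2][SiH3:5])cc1>>c1ccc(C[C@@H:4]([SiH3:5])[CH:1]=[CH2:2])cc1`: a silyl group on C2, a benzyl group on C4, and between them C1, which bears one hydrogen. C2 is a methylene carbon bonded to Si5 and C1. C4 bears one hydrogen and the benzylic methylene, and the double bond joins it to C1, drawn E. Si5 bears three hydrogens, and C2 is its one carbon neighbour. C2 stands right next to the double bond, which makes the reactant an allylsilane. The step drawn here, read from left to right, is a 1,3-silyl shift of an allylsilane.

Every change lies among Si5, C2, C1 and C4. Si5-C2 breaks and Si5-C4 forms, so the silyl group moves to the other end of the chain C2, C1, C4. C2-C1 rises to a double bond, and C1-C4 drops to a single bond. The phenyl ring and the benzylic methylene are bystanders as drawn, and none of their bonds changes. Every hydrogen stays on its atom, and silicon keeps its three. The carbon skeleton is the same on both sides: phenyl ring, benzylic methylene, C4, C1, C2 in a row.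

New in the product `[CH2:2]=[CH:1][C@H:4]([SiH3:5])Cc1ccccc1` is a vinyl group with C2 as its methylene end, and a C4 that bears silyl, vinyl, benzyl and hydrogen. Those are four different groups, so C4 is now a stereocentre, drawn as one configuration. The silyl group again stands next to a double bond, so the product is an allylsilane too.

Both barriers are electronic energies in the gas phase, counted from the reactant at its lowest located minimum, on geometries from B3LYP-D3(BJ)/def2-SVP. 46.6 kcal/mol at M06-2X/def2-TZVP, 48.0 kcal/mol at ωB97M-V/def2-TZVP: this step's barrier moves by +1.4 kcal/mol between the two. In its class, 138 steps computed alike, the same change comes to +1.5 kcal/mol in the median and to between +1.1 kcal/mol and +2.0 kcal/mol in eight of ten: this step lies inside that span. The barrier at M06-2X/def2-TZVP with the class's median added came within 0.5 kcal/mol of the barrier at ωB97M-V/def2-TZVP in eight of ten or more of these steps: allow for as much on a next step of the class. This step's own sum, 48.1 kcal/mol, misses its barrier at ωB97M-V/def2-TZVP by 0.1 kcal/mol: within the allowance; taken as it is, the barrier at M06-2X/def2-TZVP misses that at ωB97M-V/def2-TZVP by 1.4 kcal/mol; this step is one of the 138 steps counted.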